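Look at the reaction as drawn, and ask which groups sit on or next to the reacting atoms: `O=c1o[cH:6][cH:5][cH:8][cH:2]1.Clc1cccc([CH:3]=[CH2:9])c1>>O=C1O[C@@H:6]2[CH:5]=[CH:8][C@H:2]1[C@@H:3](c1cccc(Cl)c1)[CH2:9]2`. As drawn, from left to right, this step is a Diels-Alder reaction of a 2-pyrone with an alkene. What does the pyrone carry at the two carbons that react? Its ring has six atoms, and those two carbons are C2 and C6. C2 bears one hydrogen and is bonded to the carbonyl carbon of the ring's ester group. C6 also bears one hydrogen, and it is bonded to the ring oxygen of that same ester group. Between them run C8 and C5, each with one hydrogen. And the alkene? C3 bears one hydrogen and an aryl ring, in which the chlorine stands meta to C3. C9 is a methylene end with nothing on it but its two hydrogens. Which carbon meets which? C2 forms a new bond to C3, and C6 forms a new bond to C9. As drawn, C2-C8 and C5-C6 drop to single bonds, C8-C5 rises to a double bond, and C3-C9 drops to a single bond. What is new in the product? A six-membered carbocycle has closed through C2, C3, C9, C6, C5 and C8, and the ester group now spans C2 and C6 as a bridge. C2, C3 and C6 are now stereocentres, each still with one hydrogen. Both barriers are electronic energies in the gas phase, counted from the separated molecules, on geometries from B3LYP-D3(BJ)/def2-SVP. 17.6 kcal/mol at M06-2X/def2-TZVP, 17.8 kcal/mol at ωB97M-V/def2-TZVP: this step's barrier moves by +0.2 kcal/mol between the two. The 180 steps of its class computed alike show +0.1 kcal/mol in the median for that change, eight of ten between -0.3 kcal/mol and +0.4 kcal/mol: this step lies inside that span. The class's median move is small, +0.1 kcal/mol, so it is the allowance that counts; for a next step computed alike expect the barrier at ωB97M-V/def2-TZVP within 0.4 kcal/mol of its barrier at M06-2X/def2-TZVP plus the class's median: of the steps counted, eight of ten or more bear that out. With nothing added this step's barriers at M06-2X/def2-TZVP and at ωB97M-V/def2-TZVP lie 0.2 kcal/mol apart; the sum with the median, 17.7 kcal/mol, is 0.1 kcal/mol off, within the allowance. The 180 steps counted include this step.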